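A para-fluorophenyl ring sits on each of the two nitrogens of the carbodiimide, and those nitrogens flank the central carbon, which carries no hydrogen; the acid has a single hydrogen on its carbon and a second hydrogen on its hydroxyl oxygen. As drawn, the step is `Fc1ccc([N:6]=[C:5]=[N:1]c2ccc(F)cc2)cc1.[O:4]=[CH:9][OH:2]>>Fc1ccc([NH:6]/[C:5](=[N:1]/c2ccc(F)cc2)[O:4][CH:9]=[O:2])cc1`. As drawn, from left to right, this step is an addition of a carboxylic acid to a carbodiimide over a ring of six, giving the O-acylisourea.

The left side holds two molecules. The first, `Fc1ccc([N:6]=[C:5]=[N:1]c2ccc(F)cc2)cc1`, is the symmetrically substituted carbodiimide, with C5 double-bonded to both N1 and N6. The second, `[O:4]=[CH:9][OH:2]`, is formic acid, in which C9 is double-bonded to the carbonyl oxygen O4 and single-bonded to the hydroxyl oxygen O2, and O2 bears H2. The right side holds one molecule, `O=CO/C(=N\c1ccc(F)cc1)Nc1ccc(F)cc1`, which contains every atom of both partners.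

Two bonds are new on the product side: N6-H2 forms, and C5-O4 forms. One drawn bond is gone: O2-H2 breaks, as H2 passes from O2 to N6. The drawing also rearranges the bonds that remain. N6-C5 drops to a single bond, and O4-C9 drops to a single bond, while C9-O2 rises to a double bond. The two oxygens of the acid exchange their roles: O4 now bridges C5 and C9, and O2 is the carbonyl oxygen. In the product, C5 is bonded to three atoms, namely O4, N6 and N1. N6 carries the former H2, and N1 carries no hydrogen.

The comparison is of electronic energies in the gas phase; by reaction energy is meant the difference between the separate, relaxed molecules of the two sides; the geometries come from B3LYP-D3(BJ)/def2-SVP and stay the same at both levels. The reaction energy of this step is -18.2 kcal/mol at B3LYP-D3(BJ)/def2-SVP, -15.1 kcal/mol at ωB97M-V/def2-TZVP: the reaction energy shifts by +3.1 kcal/mol. Within the class, over 71 counted steps, the median shift is +2.2 kcal/mol and eight of ten fall between +1.9 kcal/mol and +3.1 kcal/mol; not among those counted, this step lies at the upper end of that span. On a further step of the class, add 2.2 kcal/mol to its reaction energy at B3LYP-D3(BJ)/def2-SVP to estimate the one at ωB97M-V/def2-TZVP, usually to within 0.9 kcal/mol, that span's farthest reach from its median; it is the shift's spread that the margin measures: how near either level comes to the true value is another matter. Worked on this step, -18.2 kcal/mol plus 2.2 kcal/mol makes -16.0 kcal/mol, against -15.1 kcal/mol at ωB97M-V/def2-TZVP, 0.9 kcal/mol away, inside the margin; taken over unchanged, the value at B3LYP-D3(BJ)/def2-SVP would lie 3.1 kcal/mol from the one at ωB97M-V/def2-TZVP.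

How often such an estimate holds was counted on some computed cases of the class; for further cases it may hold less often.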